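Which bonds have to be made and which have to be broken in `[CH2:9]=[O+:3][O-:5].O=[N+]([O-])/[CH:8]=[CH:1]/C1CC1>>O=[N+]([O-])[C@@H:8]1[O:5][O:3][CH2:9][C@H:1]1C1CC1`? C9-C1 forms and O5-C8 forms, both in the same step. C9-O3 drops to a single bond, and C1-C8 drops to a single bond. No atom leaves either partner: every atom of the two reactants stands in the product.

Which atoms does each partner bring? `[CH2:9]=[O+:3][O-:5]` is a chain of three heavy atoms, C9, O3 and O5, with O3 in the centre. O3 bears a formal positive charge and O5 a formal negative one. The methylene carbon C9 is doubly bonded to O3. The other partner, `O=[N+]([O-])/[CH:8]=[CH:1]/C1CC1`, is an alkene: C8 carries the nitro group, C1 carries the cyclopropyl group, and these two groups are drawn on opposite sides of the double bond.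

Which end of the chain meets which alkene carbon? The labels settle it. The methylene end C9 meets C1, the carbon with the cyclopropyl group, and the terminal oxygen O5 meets C8, the carbon with the nitro group.

What does the product look like? `O=[N+]([O-])[C@@H:8]1[O:5][O:3][CH2:9][C@H:1]1C1CC1` holds a five-membered ring of three carbons and two oxygens, the oxygens joined to each other. Walking around it, one meets C8, O5, O3, C9 and C1, and then C8 again. O3 and O5 carry no formal charge there. The nitro group stays on C8 and the cyclopropyl group stays on C1, and both of these carbons are drawn as stereocentres.

What shape does the step take at its saddle point? There the ring of the reacting atoms has the exo shape.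

How high is the barrier at this saddle point?

Each number in a solvent rests on single points at the gas-phase geometries, in electronic energy at B3LYP-D3(BJ)/def2-SVP, and is set against the gas phase; the barrier is counted from the complex of the two partners; up to 0.5 kcal/mol counts as about the same. The calculation finds a barrier of 2.2 kcal/mol in the gas phase. With the conductor-like model, acetonitrile raises the barrier by 1.4 kcal/mol; toluene raises it by 0.7 kcal/mol. With SMD, acetonitrile raises the barrier by 1.0 kcal/mol; toluene raises it by 0.4 kcal/mol: the second counts as about the same as in the gas phase. The conductor-like model and SMD lie within 0.5 kcal/mol of each other in the barrier, for each solvent.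

Charges are IAO charges. The labelled atoms are C9, O3 and O5 of the three-atom chain and C8 and C1 of the alkene, and at them C9-C1 forms, O5-C8 forms, C9-O3 drops to a single bond and C1-C8 drops to a single bond. The labelled atoms bear 0.11 e less charge, whatever its sign, at the transition state than at the reactant end of the path. In every 100 steps computed alike whose labelled atoms bear over 0.10 e less charge, signs aside, at the transition state, acetonitrile in the conductor-like model lowers the barrier in 31, raises it in 33 and leaves it about the same in 36: this step belongs to the 33 with the higher barrier; in SMD acetonitrile raises this step's barrier.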